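Look at what sits on the reacting atoms of `C/[C:6](N)=[C:7](/N)[CH2:4][OH:8]>>C[C:6](N)([OH:8])[C:7](N)=[CH2:4]`: C6 carries a methyl group and an amino group, C7 carries an amino group, and a carbon-carbon double bond joins the two. Next to C7 stands C4, a methylene carbon with the hydroxyl oxygen O8 on it. The bonds that change in this step: a carbon-oxygen bond forms, a carbon-oxygen bond breaks, a carbon-carbon single bond becomes a double bond and a carbon-carbon double bond becomes a single bond; the members of its class, steps that start from one molecule, drawn from two public data sets and recomputed here, share this pattern. The class takes in which changing bonds share an atom and leaves out all else in a structure; in size the members go up to 10 non-hydrogen atoms.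

What kind of molecule is the reactant? It is an allylic alcohol, and also an alkene with two amino groups, one on each alkene carbon. Which bonds change between the labelled atoms? C4-O8 breaks and C6-O8 forms, so the hydroxyl group passes from C4 to C6. C7-C6 drops to a single bond, and C4-C7 rises to a double bond. And the reacting atoms at the saddle point? There C4, C7, C6 and O8 form a ring of four atoms. What is new in the product? C6 now bears the hydroxyl group along with its methyl and amino groups, and C7 bears C4 as a terminal methylene end.

Geometries from B3LYP-D3(BJ)/def2-SVP; on them electronic energies in the gas phase, barriers from the minimum at the reactant end of the path. At M06-2X/def2-TZVP this step's barrier is 61.2 kcal/mol, at ωB97M-V/def2-TZVP 57.1 kcal/mol: a move by -4.1 kcal/mol. The class's own record, 302 steps computed alike: a median move of -3.6 kcal/mol, eight of ten from -4.7 kcal/mol to -2.9 kcal/mol: this step lies inside that span. Take the barrier at M06-2X/def2-TZVP of a next step computed alike and add the median of its class; the barrier at ωB97M-V/def2-TZVP should lie within 1.1 kcal/mol of that: of the steps counted, eight of ten or more bear that out. This step's own barriers, 61.2 kcal/mol at M06-2X/def2-TZVP and 57.1 kcal/mol at ωB97M-V/def2-TZVP, differ by 4.1 kcal/mol; with the median added the sum reads 57.6 kcal/mol and misses by 0.5 kcal/mol: within the allowance. This step is itself among the 302 steps counted.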